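What happens to the atoms in this step, and what barrier should I allow for it?

Let us begin with the groups that sit on the reacting atoms, as the drawn reaction shows them: `FC(F)(F)[C:8]#[N+:2][N-:5]c1ccccc1.[CH2:7]=[O:3]>>FC(F)(F)[C:8]1=[N:2][N:5](c2ccccc2)[CH2:7][O:3]1`. The step drawn here, read from left to right, is a 1,3-dipolar cycloaddition of a nitrile imine to a carbonyl group.

The left-hand molecule, `FC(F)(F)[C:8]#[N+:2][N-:5]c1ccccc1`, is a chain of three reacting atoms, C8, N2 and N5. A trifluoromethyl group sits on C8 and a phenyl group sits on N5. N2 stands between them with no substituent of its own. As drawn, N2 bears a formal positive charge and N5 a formal negative charge. C8 and N2 are joined by a triple bond, N2 and N5 by a single bond. The partner, `[CH2:7]=[O:3]`, is formaldehyde: C7 carries two hydrogens and O3 is joined to it by a double bond, so neither reacting atom has a substituent beyond those hydrogens.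

Two bonds form in this step, each joining an end of the chain to an end of the carbonyl group. C8, the carbon with the trifluoromethyl group, meets O3, and the new bond is C8-O3. N5, the nitrogen with the phenyl group, meets C7, and the new bond is N5-C7. The C8-N2 triple bond drops to a double bond, and the O3-C7 double bond drops to a single bond. The trifluoromethyl and phenyl groups are drawn unchanged on both sides. The product, `FC(F)(F)[C:8]1=[N:2][N:5](c2ccccc2)[CH2:7][O:3]1`, carries no formal charges and holds a new five-membered ring of C8, N2, N5, C7 and O3: C8 now bears the trifluoromethyl group and O3, N5 bears the phenyl group and C7, and C7 is a methylene between N5 and O3.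

Gas phase, electronic energies, barriers from the separated molecules; the geometries come from B3LYP-D3(BJ)/def2-SVP. The barrier of this step: 8.1 kcal/mol at M06-2X/def2-TZVP; 5.9 kcal/mol at ωB97M-V/def2-TZVP; the move, -2.2 kcal/mol. Of its class 39 steps are computed alike: for them that move has a median of -2.0 kcal/mol, and eight of ten lie between -3.3 kcal/mol and -1.5 kcal/mol: this step lies inside that span. In eight of ten or more of these steps the class's median, added to the barrier at M06-2X/def2-TZVP, gave the barrier at ωB97M-V/def2-TZVP to within 1.3 kcal/mol: on a next step of the class computed alike allow for that much. For this step too the sum came within the allowance: 6.1 kcal/mol, 0.2 kcal/mol from its barrier at ωB97M-V/def2-TZVP; taken as it is, the barrier at M06-2X/def2-TZVP misses that at ωB97M-V/def2-TZVP by 2.2 kcal/mol; this step is itself among the 39 steps counted.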